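Question: for the addition of `[CH2:3]=[CH2:4]` to `CO[C:2]1=[CH:6][CH:7]=[CH:5]C1`, what does the phrase "the barrier" stand for?

Answer. Begin with the bonds. C2-C3 forms and C5-C4 forms, which joins both ends of the two-carbon molecule to the ring. C2-C6 drops to a single bond, C7-C5 drops to a single bond, and C3-C4 drops to a single bond, while C6-C7 rises to a double bond. C2 is the carbon that bears the methoxy group. At the transition state the reacting atoms form a ring of six atoms, and the product is `CO[C@]12C=C[C@H](CC1)C2`. How high does this saddle point lie, and how does the answer depend on the kind of energy and on the level of theory?

A convention comes before any value: barriers are counted from the separated molecules; unless something else is named they are given in electronic energy, in the gas phase, at ωB97M-V/def2-TZVP//B3LYP-D3(BJ)/def2-SVP. On these terms the calculation finds a barrier in electronic energy above the separated molecules at ωB97M-V/def2-TZVP//B3LYP-D3(BJ)/def2-SVP in the gas phase that comes to 19.3 kcal/mol.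

Now the kind of energy, one step at a time. With the vibrations of the nuclei counted in at their ground level, the saddle point shows a barrier in electronic energy with zero-point energy above the separated molecules at ωB97M-V/def2-TZVP//B3LYP-D3(BJ)/def2-SVP in the gas phase that comes to 21.5 kcal/mol. The thermal terms come next and lead to a barrier in enthalpy above the separated molecules at ωB97M-V/def2-TZVP//B3LYP-D3(BJ)/def2-SVP in the gas phase that comes to 20.3 kcal/mol. The free energy is then a barrier in free energy (harmonic, 1 atm) above the separated molecules at ωB97M-V/def2-TZVP//B3LYP-D3(BJ)/def2-SVP in the gas phase that comes to 33.0 kcal/mol. As for the size of this move, going from electronic energy to free energy (harmonic, 1 atm) at B3LYP-D3(BJ)/def2-SVP in the gas phase raises the barrier, counted from the separated molecules, by 13.7 kcal/mol. With the other treatment of the low modes the computed value is a barrier in free energy (low modes after Grimme, 1 atm) above the separated molecules at ωB97M-V/def2-TZVP//B3LYP-D3(BJ)/def2-SVP in the gas phase that comes to 33.1 kcal/mol. The standard state of a free energy for dissolved species is the reference concentration, one mole per litre, at which each species is taken to be present. For that state, going from electronic energy to free energy (low modes after Grimme, 1 M) at B3LYP-D3(BJ)/def2-SVP in the gas phase raises the barrier, counted from the separated molecules, by 11.9 kcal/mol.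

Next the level of theory, on unchanged geometries. Side by side, with the saddle point and the minima on both sides kept as optimised at B3LYP-D3(BJ)/def2-SVP, the barrier in electronic energy above the separated molecules in the gas phase comes to 14.3 kcal/mol at B3LYP-D3(BJ)/def2-SVP, 13.7 kcal/mol at B3LYP-D3(BJ)/6-31G(d), 18.5 kcal/mol at M06-2X/def2-TZVP and 19.3 kcal/mol at ωB97M-V/def2-TZVP. Against the geometry's own level, going from B3LYP-D3(BJ)/def2-SVP to B3LYP-D3(BJ)/6-31G(d)//B3LYP-D3(BJ)/def2-SVP, in electronic energy in the gas phase, moves the barrier, counted from the separated molecules, by 0.6 kcal/mol, which counts as about the same. Likewise, going from B3LYP-D3(BJ)/def2-SVP to M06-2X/def2-TZVP//B3LYP-D3(BJ)/def2-SVP, in electronic energy in the gas phase, raises the barrier, counted from the separated molecules, by 4.2 kcal/mol.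

A complete answer names every setting with its number. For this saddle point one such answer is a barrier in free energy (low modes after Grimme, 1 M) above the separated molecules at ωB97M-V/def2-TZVP//B3LYP-D3(BJ)/def2-SVP in the gas phase that comes to 31.2 kcal/mol.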